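Start with the drawing, and with what sits on the reacting atoms: `C1CC[CH:4]=[N+:5]([O-:8])C1.C/[CH:6]=[CH:2]\C(F)(F)F>>C[C@H:6]1[O:8][N:5]2CCCC[C@H:4]2[C@H:2]1C(F)(F)F`. As drawn, from left to right, this step is a 1,3-dipolar cycloaddition of a nitrone to an alkene. Partner A is `[O-:8][N+:5]1=[CH:4]CCCC1`, which bears C4, N5 and O8, and partner B is `C/[CH:6]=[CH:2]\C(F)(F)F`, which bears C2 and C6. In partner A a six-membered ring holds C4 and N5, joined by a double bond, and O8 sits on N5 with a formal negative charge against the formal positive charge on N5. C4 bears one hydrogen and a methylene of the ring. In partner B, C2 bears the trifluoromethyl group and C6 bears a methyl group, with the double bond C2-C6 between them.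

What has to happen? Two bonds form, C4-C2 and O8-C6, and a ring of five atoms closes from C4, N5, O8, C6 and C2. C4-N5 and C2-C6 each drop to a single bond.

What would you expect from the structures alone? The forecaster reasoned that the trifluoromethyl group should lower the orbitals of partner B. It reasoned that the filled orbital of partner A should then interact mainly with the empty orbital of partner B. The forecaster argued that C4 and C2 should carry the large coefficients in those two orbitals (a mistake for C4, since in a nitrone that filled orbital has its larger coefficient on the oxygen), so on that premise C4-C2 should be further along than O8-C6. It thought the methyl group on C6 would add to that imbalance. The forecaster concluded that C4-C2 should be the shorter forming bond at the transition state and that O8-C6 should be the longer one. The forecaster assumed that the substituents on C2 and C6 would add to the barrier.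

Now go to the saddle point. How long are the forming bonds there? The optimised structure has lengths of 2.20 Å for C4-C2 and 1.92 Å for O8-C6 at the transition state. On the carbon-carbon bond, the forecast of 2.18 Å for C4-C2 turned out 0.02 Å too short, which counts as a hit. The forecast of 2.42 Å for O8-C6 turned out 0.50 Å too long. The end of the path has C4-C2 measuring 1.57 Å at the product end of the path and O8-C6 measuring 1.44 Å.

For the next question, by bond order is meant the Wiberg bond order in the IAO basis, by charge the IAO charge, at B3LYP-D3(BJ)/def2-SVP. How far has each forming bond come? The calculation finds a bond order of 0.40 for C4-C2 at the transition state and a bond order of 0.47 for O8-C6. C4-C2 has made 41% of its change in bond order, and O8-C6 has made 49% of its change in bond order. The blind forecast that C4-C2 would be further along than O8-C6 at the transition state has the numbers leaning against it: they put O8-C6 ahead, though not by enough on every measure for a firm call. Where does the saddle point stand between reactant and product? On average the two forming bonds stand at 45% of their change in bond order at the transition state, and the saddle point is central. Along the path the bonds change in one stage. Which partner gives electrons? Partner A has given up 0.07 e of charge at the transition state, and partner B has taken up 0.07 e of charge at the transition state.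

How high is the climb? Unless something else is named, an energy here is an electronic energy at M06-2X/def2-TZVP on geometries from B3LYP-D3(BJ)/def2-SVP in the gas phase and a barrier is counted from the separated molecules. Counted that way, you get a barrier of 10.2 kcal/mol in electronic energy above the separated molecules at M06-2X/def2-TZVP//B3LYP-D3(BJ)/def2-SVP in the gas phase. The blind forecast of 15.5 kcal/mol for the barrier in electronic energy above the separated molecules at M06-2X/def2-TZVP//B3LYP-D3(BJ)/def2-SVP in the gas phase turned out 5.3 kcal/mol too high.

What do you pay to bend each partner into shape? The electronic distortion energy of partner A at B3LYP-D3(BJ)/def2-SVP in the gas phase, 15.3 kcal/mol, and that of partner B, 15.1 kcal/mol, are about the same. The 15.3 kcal/mol of electronic energy to distort partner A, the 15.1 kcal/mol of electronic energy to distort partner B and the electronic interaction energy of -27.9 kcal/mol between them add up to the barrier of 2.5 kcal/mol in electronic energy above the separated molecules at B3LYP-D3(BJ)/def2-SVP in the gas phase.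

Where does the step end? The two sides are separated by a -35.4 kcal/mol reaction energy in electronic energy between the separate, relaxed molecules of the two sides at M06-2X/def2-TZVP//B3LYP-D3(BJ)/def2-SVP in the gas phase. The path computed for this step runs through the endo saddle point, though the exo one is lower in energy.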